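`CO[c:8]1[cH:1][cH:7]o[cH:6]1.C1CC1[CH:3]=[O:2]`

Two new bonds have to be made in this step: C6-C3 forms, and C7-O2 forms. They join the furan `CO[c:8]1[cH:1][cH:7]o[cH:6]1`, which carries a methoxy group on C8, to the aldehyde `[O:2]=[CH:3]C1CC1`, whose carbonyl carbon C3 bears a cyclopropyl ring. No bond breaks outright. Within the furan, C6-C8 drops to a single bond and C1-C7 drops to a single bond, while C8-C1 rises to a double bond; in the aldehyde, C3-O2 drops to a single bond. The whole change reads `CO[c:8]1[cH:1][cH:7]o[cH:6]1.C1CC1[CH:3]=[O:2]>>CO[C:8]1=[CH:1][C@H:7]2O[C@@H:6]1[C@H:3](C1CC1)[O:2]2`, and the product `CO[C:8]1=[CH:1][C@H:7]2O[C@@H:6]1[C@H:3](C1CC1)[O:2]2` is bicyclic, with the ring oxygen of the former furan bridging C6 and C7. At the saddle point the reacting atoms form a ring of six atoms, and the approach treated is the exo one.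

The drawn structures settle what is connected to what, and they leave the energetic side open. How high does the saddle point lie above the two molecules? And when that height is quoted, how does the figure depend on the level at which the energy is evaluated on the same geometries?

A convention has to be fixed ahead of any figure: the level is ωB97M-V/def2-TZVP//B3LYP-D3(BJ)/def2-SVP in the gas phase and the energies are given in electronic energy, unless something else is named; a barrier is counted from the separated molecules. On that footing the calculation gives a barrier in electronic energy above the separated molecules at ωB97M-V/def2-TZVP//B3LYP-D3(BJ)/def2-SVP in the gas phase that comes to 22.7 kcal/mol.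

This is one value among several for the same stationary points. With the geometries kept as they are, the barrier in electronic energy above the separated molecules in the gas phase, always with the saddle point and the minima on both sides as optimised at B3LYP-D3(BJ)/def2-SVP, comes to 22.0 kcal/mol at B3LYP-D3(BJ)/def2-SVP, 27.1 kcal/mol at B3LYP/6-31G(d), 24.6 kcal/mol at B3LYP-D3(BJ)/def2-TZVP, 18.0 kcal/mol at PBE0-D3(BJ)/def2-SVP and 22.7 kcal/mol at ωB97M-V/def2-TZVP.

Each alternative can then be referred to the level that produced the geometries. For the functional without the dispersion correction and with the Pople basis, set against B3LYP-D3(BJ)/def2-SVP, B3LYP/6-31G(d)//B3LYP-D3(BJ)/def2-SVP raises the barrier, counted from the separated molecules, by 5.1 kcal/mol, both in electronic energy in the gas phase. With the functional retained and the basis changed, set against B3LYP-D3(BJ)/def2-SVP, B3LYP-D3(BJ)/def2-TZVP//B3LYP-D3(BJ)/def2-SVP raises the barrier, counted from the separated molecules, by 2.6 kcal/mol, both in electronic energy in the gas phase. With the basis retained and the functional exchanged, set against B3LYP-D3(BJ)/def2-SVP, PBE0-D3(BJ)/def2-SVP//B3LYP-D3(BJ)/def2-SVP lowers the barrier, counted from the separated molecules, by 4.0 kcal/mol, both in electronic energy in the gas phase.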